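`CC[C@@:3]1(c2cc(F)cc(F)c2)[CH2:5][C:6](=O)[O:9]1>>CC[C:3](c1cc(F)cc(F)c1)=[CH2:5].O=[C:6]=[O:9]`

`CC[C@@:3]1(CC(=O)OC)[CH2:5][C:6](=O)[O:9]1>>CC[C:3](CC(=O)OC)=[CH2:5].O=[C:6]=[O:9]`

One class holds both reactions shown: taken from left to right as drawn, either one is a loss of carbon dioxide from a beta-lactone ([2+2] cycloreversion to an alkene).

Both reactions share one core and one pattern of bond change. The left-hand side of each is a single molecule built on a four-membered ring of C3, C5, C6 and O9. In that ring, C3 carries an ethyl group, C5 is a methylene carbon, and C6 is a carbonyl carbon bonded to the ring oxygen O9. The right-hand side of each consists of two molecules, an alkene and carbon dioxide. The bonds C5-C6 and C3-O9 are gone, and the four-membered ring is gone with them. The bond C5-C3 rises to a double bond, with C5 as the methylene end of the alkene. The bond O9-C6 rises to a double bond in carbon dioxide. The one group that is changed is the second substituent on C3, an atom whose bonds change. In the 3,5-difluorophenyl member, a carbon of the benzene ring is bonded directly to C3, and the two fluorine atoms stand further off, at the positions meta to that carbon. In the (methoxycarbonyl)methyl member, a methylene carbon is bonded directly to C3, and the ester group stands further off, on that methylene carbon. On the right-hand side, the group is still on C3, now an alkene carbon next to C5, and carbon dioxide contains no part of it.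

Either member's reaction energy is a difference between the separate, relaxed molecules of the two sides: right-hand side less left-hand side; which member has the lower, that is the more negative, reaction energy is said only for differences above 1.0 kcal/mol; the four numbers rest on the structures optimised at B3LYP-D3(BJ)/def2-SVP, on which the harmonic frequencies are computed at the same level; what is compared throughout is the reaction energy at B3LYP-D3(BJ)/def2-SVP in the gas phase; the conditions behind a free energy are an ideal gas at 1 atm for each molecule, and 298.15 K; both reactions split one molecule into two; the entropy gained with the new free motion enters only the free energy, with a minus sign. The reaction energies in electronic energy are -7.7 kcal/mol (the 3,5-difluorophenyl member) and -5.1 kcal/mol (the (methoxycarbonyl)methyl member); the 3,5-difluorophenyl member's reaction energy is the lower of the two, by 2.6 kcal/mol. The 3,5-difluorophenyl member has a reaction energy of -21.0 kcal/mol in free energy, the (methoxycarbonyl)methyl member one of -18.5 kcal/mol: a difference of 2.5 kcal/mol, and the 3,5-difluorophenyl member lies lower. The (methoxycarbonyl)methyl member's reaction energy less the 3,5-difluorophenyl member's equals the energy of an exchange on paper, in which the (methoxycarbonyl)methyl member's reaction runs forwards and the 3,5-difluorophenyl member's backwards. Between electronic energy and free energy the shifts in reaction energy are -13.3 kcal/mol for the 3,5-difluorophenyl member, -13.4 kcal/mol for the (methoxycarbonyl)methyl member: the difference goes from +2.6 kcal/mol to +2.5 kcal/mol, a change of 0.1 kcal/mol. In this class, where 196 pairs of 106 reactions are counted, by size, reaction energies shift by 13.7 kcal/mol in the median and differences change by 0.4 kcal/mol; eight in ten differences change by no more than 0.7 kcal/mol; a lower member is named in electronic energy in 140 pairs; in free energy that member stays lower in 133, gives way in none, and the call is too close in 7; this pair was itself counted. In the case of one more pair from this class, the difference in free energy can be put equal to the one in electronic energy, a rule that is off by 0.7 kcal/mol or less eight times out of ten; of the 140 ranked pairs the ranking survives in 133; one reaction energy alone shifts by 13.7 kcal/mol in the median, at least double the 0.4 kcal/mol of a difference; agreement between the two settings is counted; the accuracy of the harmonic treatment is a separate matter. This pair: a change of 0.1 kcal/mol in the difference, within the 0.7 kcal/mol that covers eight pairs in ten; and the 3,5-difluorophenyl member keeps the lower reaction energy from electronic energy to free energy.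

How often such an estimate holds was counted on some computed cases of the class; for further cases it may hold less often.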